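`C[SiH:4](C)[C:8](c1ccc(Cl)cc1)=[O:2]`

The carbonyl carbon C8 carries a para-chlorophenyl ring, with the chlorine opposite the point of attachment, and it is double-bonded to O2. Both ring positions next to that point of attachment bear hydrogen. The third neighbour of C8 is the silicon Si4, which bears two methyl groups and one hydrogen. O2 has C8 as its sole partner, joined to it by both bonds of the carbonyl group. The molecule is a ketone in which silicon stands in the place of one of the two carbon partners. The step as drawn is `C[SiH:4](C)[C:8](c1ccc(Cl)cc1)=[O:2]>>C[SiH:4](C)[O:2][C:8]c1ccc(Cl)cc1`. The step drawn here, read from left to right, is a 1,2-shift of silicon from carbon to oxygen in an acylsilane. The Si4-C8 bond breaks and the new Si4-O2 bond forms in the same step, and C8-O2 drops to a single bond. In the product, `C[SiH:4](C)[O:2][C:8]c1ccc(Cl)cc1`, Si4 now bears O2 in the place of C8, O2 links silicon and carbon, and C8 bears two groups alone, O2 and the aryl ring, which makes it a carbene carbon. On geometries from B3LYP-D3(BJ)/def2-SVP throughout: electronic energies in the gas phase, with barriers from the reactant at its lowest located minimum. At B3LYP-D3(BJ)/def2-SVP this step's barrier is 36.0 kcal/mol, at ωB97M-V/def2-TZVP 29.0 kcal/mol: a move by -7.0 kcal/mol. Over 87 steps of the class, computed alike, that change has a median of -7.0 kcal/mol; its middle eight tenths run from -7.7 kcal/mol to -6.7 kcal/mol: this step lies inside that span. Take the barrier at B3LYP-D3(BJ)/def2-SVP of a next step computed alike and add the median of its class; the barrier at ωB97M-V/def2-TZVP should lie within 0.7 kcal/mol of that: the sum lay that near in eight of ten or more of the steps counted. With nothing added this step's barriers at B3LYP-D3(BJ)/def2-SVP and at ωB97M-V/def2-TZVP lie 7.0 kcal/mol apart; adding the median gives 29.0 kcal/mol and leaves 0.0 kcal/mol: within the allowance. The 87 steps counted include this step.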